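In `CCC(=O)[C@@H:7]1[CH2:9][C:8](c2ccccc2)=[N:5]1>>CCC(=O)/[CH:7]=[N:5]/[C:8](c1ccccc1)=[CH2:9]`, the one bond that has to break is C9-C7, and no bond forms between atoms that are unconnected on the left. The remaining bonds have to reorganise: C9-C8 rises to a double bond, N5-C7 rises to a double bond, and C8-N5 drops to a single bond.

The step drawn here, read from left to right, is a four-electron ring opening of a 1-azetine.

What sits on these atoms? The reactant is a four-membered ring. C7 carries a hydrogen and the carbonyl group of an ethyl ketone, C8 carries the phenyl ring, C9 is a methylene, and N5 bears nothing beyond its two ring bonds. The product is an open chain in which N5 links the two double bonds, with the carbonyl group at one end and the phenyl ring and a methylene end at the other.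

How far apart are C9 and C7 when the path crosses its highest point? The optimised structures have C9-C7 at 1.57 Å at the reactant end of the path and C9-C7 at 2.12 Å at the transition state.

How much of that bond has gone by then, and where do the other ring bonds stand? Charges are IAO charges and bond orders are Wiberg bond orders in the IAO basis, at B3LYP-D3(BJ)/def2-SVP. C9-C7 has made 45% of its change in bond order at the transition state, with a bond order of 0.56 for C9-C7. The other ring bonds appear with a bond order of 1.29 for C9-C8, a bond order of 1.32 for N5-C7 and a bond order of 1.51 for C8-N5.

Does either end of the breaking bond take up charge as it stretches? One end shows a charge of -0.28 e on C9 at the reactant end of the path and a charge of -0.31 e on C9 at the transition state. The other end shows a charge of -0.03 e on C7 at the reactant end of the path and a charge of -0.01 e on C7 at the transition state.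

Where between reactant and product does the saddle point lie, and does anything happen in separate stages along the way? The transition state is central, and the path runs in one stage. At the transition state, the ketone's carbonyl group is s-trans to the forming N5-C7 double bond.

How high is the climb, and where does the step end? Unless something else is named, an energy here is an electronic energy at ωB97M-V/def2-TZVP on geometries from B3LYP-D3(BJ)/def2-SVP in the gas phase, and a barrier is counted from the reactant at its lowest located minimum. The calculation gives a 36.1 kcal/mol barrier in electronic energy above the reactant at its lowest located minimum at ωB97M-V/def2-TZVP//B3LYP-D3(BJ)/def2-SVP in the gas phase. The step ends with a 1.1 kcal/mol reaction energy in electronic energy between the separate, relaxed molecules of the two sides at ωB97M-V/def2-TZVP//B3LYP-D3(BJ)/def2-SVP in the gas phase.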